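Bonds first, for `COC[C:3]1=[CH:9][CH2:2][N:6]1C(C)=O>>COC/[C:3]([CH:9]=[CH2:2])=[N:6]\C(C)=O`: N6-C2 has to break, and that is the one bond that goes. Nothing forms between atoms that start unbonded. The rest is reshuffling within the same skeleton: N6-C3 rises to a double bond, C3-C9 drops to a single bond, and C9-C2 rises to a double bond. The reactant is a four-membered ring carrying an acetyl group on nitrogen and a methoxymethyl group on the ring carbon next to nitrogen. As drawn, from left to right, this step is a ring opening of N-acyl-2-azetines to N-acyl-1-azadienes.

Open questions for myself. How high does the saddle point stand above the reactant? From which starting point is that height counted? How much of the number hangs on the level of theory, and how much on the medium? Where does the step end up in energy?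

Convention for these notes: the level is ωB97M-V/def2-TZVP//B3LYP-D3(BJ)/def2-SVP in the gas phase, the energies are given in electronic energy and a barrier is counted from the reactant at its lowest located minimum, unless something else is named. Starting from that zero, the step faces a barrier that comes to 36.2 kcal/mol above the reactant at its lowest located minimum, in electronic energy at ωB97M-V/def2-TZVP//B3LYP-D3(BJ)/def2-SVP in the gas phase. A second starting point exists: the minimum at the reactant end of the path, a structure of its own on this path. The same saddle point also carries a barrier that comes to 35.9 kcal/mol above the minimum at the reactant end of the path, in electronic energy at ωB97M-V/def2-TZVP//B3LYP-D3(BJ)/def2-SVP in the gas phase.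

Next, the level of theory. Level after level on the same structures (the saddle point and the minima on both sides, from B3LYP-D3(BJ)/def2-SVP), the barrier in electronic energy above the reactant at its lowest located minimum in the gas phase reads 34.6 kcal/mol at B3LYP-D3(BJ)/def2-SVP, 36.6 kcal/mol at PBE0-D3(BJ)/def2-TZVP, 38.1 kcal/mol at ωB97X-D/def2-TZVP and 36.2 kcal/mol at ωB97M-V/def2-TZVP. Now two shifts against the geometry's own level. First, in electronic energy in the gas phase, the change from B3LYP-D3(BJ)/def2-SVP to PBE0-D3(BJ)/def2-TZVP//B3LYP-D3(BJ)/def2-SVP raises the barrier, counted from the reactant at its lowest located minimum, by 2.0 kcal/mol. Then, in electronic energy in the gas phase, the change from B3LYP-D3(BJ)/def2-SVP to ωB97X-D/def2-TZVP//B3LYP-D3(BJ)/def2-SVP raises the barrier, counted from the reactant at its lowest located minimum, by 3.5 kcal/mol.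

Last come the continuum media, four settings in all. First, going from the gas phase to a conductor-like polarizable continuum model of acetonitrile at B3LYP-D3(BJ)/def2-SVP, in electronic energy, moves the barrier, counted from the reactant at its lowest located minimum, by 0.4 kcal/mol: the two values count as about the same. Second, going from the gas phase to the SMD (solvation model based on density) continuum model of acetonitrile at B3LYP-D3(BJ)/def2-SVP, in electronic energy, moves the barrier, counted from the reactant at its lowest located minimum, by 0.8 kcal/mol: the two values count as about the same. Third, going from the gas phase to a conductor-like polarizable continuum model of toluene at B3LYP-D3(BJ)/def2-SVP, in electronic energy, moves the barrier, counted from the reactant at its lowest located minimum, by 0.2 kcal/mol: the two values count as about the same. Fourth, going from the gas phase to the SMD (solvation model based on density) continuum model of toluene at B3LYP-D3(BJ)/def2-SVP, in electronic energy, moves the barrier, counted from the reactant at its lowest located minimum, by 0.9 kcal/mol: the two values count as about the same.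

That leaves the end of the step. The path ends on a -8.8 kcal/mol reaction energy between the minima at the two ends of the path, in electronic energy at ωB97M-V/def2-TZVP//B3LYP-D3(BJ)/def2-SVP in the gas phase. The calculation also has a -9.4 kcal/mol reaction energy between the minima at the two ends of the path, in electronic energy at B3LYP-D3(BJ)/def2-SVP in the gas phase.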